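Notes to self. The forecaster had the drawn structures, the bonds that change, the level, the medium and the question. It had no number from the calculation. Drawn out, the step is `c1c2c(c(n(c(n2C2CC2)=O)O)=O)cc(c1N1C[C@H](C(N[C:9]([O:1][C:6](C)([CH3:2])C)=[O:3])(C)C)CC1)F>>C[C:6](C)=[CH2:2].c12cc(c(F)cc1c(=O)n(O)c(=O)n2C1CC1)N1C[C@H](C(N[C:9](=[O:1])[OH:3])(C)C)CC1`. The drawing shows a loss of isobutene from a tert-butyl carbamate.

Reading the labels: C6 is the tertiary carbon of the tert-butyl group. It carries O1 and three methyl carbons, and C2 is one of those methyl carbons, with H2 on it. C9 is the carbamate carbon, single to O1, double to O3 and single to the nitrogen. O3-H2 forms, while C6-O1 and C2-H2 break. C9-O3 falls to a single bond. O1-C9 rises to a double bond, and so does C6-C2. The rest of the molecule is drawn the same on both sides.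

Now the forecast. The forecaster pictured a single step through a strongly polarised transition state. It expected the tert-butyl part to carry substantial cation character and the carbamate part to carry carboxylate-like character. The forecaster thought the tertiary centre would support that positive charge well. The forecaster argued that the nitrogen on C9 would make O3 a better base than in a simple ester, and that the barrier should sit slightly lower for it. The forecaster judged the distant ring portions to matter little. A purely electronic barrier should lie a little higher without the zero-point softening from the transferring hydrogen. The forecaster reasoned that a strongly basic carboxylate-like oxygen would pull H2 from a cation-activated methyl group. It expected H2 to sit roughly central between C2 and O3, with the bond to C2 slightly the longer of the two.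

The neural network potential OrbMol v2 provided both energies and geometries. The potential was built to copy ωB97M-V in def2-TZVPD. A small network taught on related steps at the potential's target DFT level corrected each electronic energy. For the numbers, the measure is gas-phase electronic energy, from the starting minimum.

This step has a 44.0 kcal/mol barrier. The blind forecast of 41.0 kcal/mol for the barrier proved 3.0 kcal/mol too low. Next comes an energy change of 13.0 kcal/mol, from the first minimum to the last, the products lying together as one complex. The barrier belongs to one initial conformer.

On to the bonds: GFN2-xTB gave the bond orders, of Wiberg's kind. Around C9 the saddle point has C9-O3 with a bond order of 1.32 in the transition structure and O1-C9 with a bond order of 1.41. The C6 side shows C6-O1 with a bond order of 0.22 and C6-C2 with a bond order of 1.36. H2 sits with C2-H2 with a bond order of 0.52 and O3-H2 with a bond order of 0.30.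

Then the lengths, heavy atoms to begin with. The carbon-oxygen bond that breaks comes with C6-O1 at 1.46 Å at the path's start and C6-O1 measuring 2.15 Å at the saddle.

On the carbon side of H2, the optimised structures have a C2-H2 distance of 1.09 Å at the reactant end of the path and C2-H2 measuring 1.27 Å at the transition state. The guess of 1.32 Å for C2-H2 lay 0.05 Å too long.

On the oxygen side, the computed structures have O3-H2 measuring 0.98 Å at the path's product end and O3-H2 measuring 1.37 Å in the transition state. The guess of 1.29 Å for O3-H2 turned out 0.08 Å too short. Zero-point energy is not part of the electronic energies, and a hydrogen moves in this step.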